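In `C/[N:6]=[C:2](\C)[O:3][c:8]1ccc(C2CC2)cc1>>C[N:6]([C:2](C)=[O:3])[c:8]1ccc(C2CC2)cc1` the bond to be made is C8-N6 and the bond to be broken is C8-O3. The step drawn here, read from left to right, is a Chapman rearrangement. The reactant, `C/[N:6]=[C:2](\C)[O:3][c:8]1ccc(C2CC2)cc1`, is an aryl imidate: a chain of C8, O3, C2 and N6 in which O3 links the ring carbon C8 to C2, and C2 carries a double bond to N6. Beyond these atoms, C2 bears a methyl group and N6 bears a second methyl group. The double bond is drawn with these two methyl groups on the same side, which places O3 on the side opposite the methyl group of N6. C8 belongs to a six-membered benzene ring, and its two ring neighbours each carry hydrogen. The ring carbon opposite C8 bears a cyclopropyl group, a three-membered ring with no labelled atom. The reacting atoms hold no formal charge on either side of the arrow, and one molecule is the whole of the reactant, which makes the product `C[C:2](=[O:3])[N:6](C)[c:8]1ccc(C2CC2)cc1` an isomer of it. The aryl group passes from O3 to N6. O3-C2 rises to a double bond and C2-N6 drops to a single bond. What is new in the product is a tertiary amide: N6 now bears three carbons, namely C8, C2 and its methyl group, and O3 is a carbonyl oxygen on C2, bonded to no other atom. The methyl groups, the ring hydrogens and the cyclopropyl group stand in the product as in the reactant.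

Barriers from the reactant at its lowest located minimum, in electronic energy, in the gas phase, on geometries optimised at B3LYP-D3(BJ)/def2-SVP. 45.3 kcal/mol at M06-2X/def2-TZVP, 42.2 kcal/mol at ωB97M-V/def2-TZVP: this step's barrier moves by -3.1 kcal/mol between the two. In its class, 117 steps computed alike, the same change comes to -3.1 kcal/mol in the median and to between -3.9 kcal/mol and -2.7 kcal/mol in eight of ten: this step lies inside that span. The barrier at M06-2X/def2-TZVP with the class's median added came within 0.8 kcal/mol of the barrier at ωB97M-V/def2-TZVP in eight of ten or more of these steps: allow for as much on a next step of the class. On this step itself 45.3 kcal/mol with the median added gives 42.2 kcal/mol, 0.0 kcal/mol from the 42.2 kcal/mol at ωB97M-V/def2-TZVP: within that allowance; taken as it is, the barrier at M06-2X/def2-TZVP misses that at ωB97M-V/def2-TZVP by 3.1 kcal/mol; this step is itself among the 117 steps counted.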